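As drawn, `[CH:4]#[N+:9][NH-:1]` is a chain of three heavy atoms: C4 carries one hydrogen, the central N9 bears the formal positive charge, and N1 carries one hydrogen and the formal negative charge. Its partner `COC(=O)[C:6]#[C:7]C(F)(F)F` is an alkyne in which C6 bears the methyl ester group and C7 the trifluoromethyl group. In the product `COC(=O)[c:6]1[cH:4][n:9][nH:1][c:7]1C(F)(F)F` these five atoms make up one ring. Two bonds form, C4-C6 and N1-C7, and the ester group ends up next to C4 while the trifluoromethyl group ends up next to N1.

The forecaster reasoned that both substituents would pull electron density out of the alkyne and bring its empty orbital closer to the filled orbital of the dipole. The barrier should then lie below that of an unsubstituted alkyne. It also expected that bending the linear alkyne and the dipole toward the ring would cost energy. For the reaction energy, the forecaster argued that two pi bonds would be traded for two sigma bonds. The forecaster thought that a stabilised ring would be gained and an unstable dipole consumed, so that the step should release a great deal of energy.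

An energy needs its convention stated: unless something else is named, an energy here is an electronic energy at ωB97M-V/def2-TZVP on geometries from B3LYP-D3(BJ)/def2-SVP in the gas phase, and a barrier is counted from the separated molecules. On that footing the saddle point, whose reacting atoms form a ring of five, comes with a 1.3 kcal/mol barrier in electronic energy above the separated molecules at ωB97M-V/def2-TZVP//B3LYP-D3(BJ)/def2-SVP in the gas phase. On the height of this climb, the blind forecast of 9.5 kcal/mol for the barrier in electronic energy above the separated molecules at ωB97M-V/def2-TZVP//B3LYP-D3(BJ)/def2-SVP in the gas phase came out 8.2 kcal/mol too high. The product side is reached with a reaction energy in electronic energy between the separate, relaxed molecules of the two sides at ωB97M-V/def2-TZVP//B3LYP-D3(BJ)/def2-SVP in the gas phase that comes to -122.3 kcal/mol. The blind forecast of -68.0 kcal/mol for the reaction energy in electronic energy between the separate, relaxed molecules of the two sides at ωB97M-V/def2-TZVP//B3LYP-D3(BJ)/def2-SVP in the gas phase came out 54.3 kcal/mol too high.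

The same saddle point can be counted from another starting point. The two partners form a complex on their approach, and from there the calculation finds a 5.9 kcal/mol barrier in electronic energy above the complex of the two partners at ωB97M-V/def2-TZVP//B3LYP-D3(BJ)/def2-SVP in the gas phase. At the level of the geometries, counted from the complex of the two partners the barrier in electronic energy at B3LYP-D3(BJ)/def2-SVP in the gas phase is 6.6 kcal/mol higher than counted from the separated molecules. One caution: in a basis of this size each partner borrows the other's basis functions once the two are close, which lowers the complex and the transition state by a few kcal/mol against the separated molecules (basis-set superposition).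

Next comes the level of theory, with the geometries kept fixed: the barrier in electronic energy above the separated molecules in the gas phase, always with the saddle point and the minima on both sides as optimised at B3LYP-D3(BJ)/def2-SVP, comes to -1.5 kcal/mol at B3LYP-D3(BJ)/def2-SVP, -2.2 kcal/mol at B3LYP-D3(BJ)/6-31G(d), -0.3 kcal/mol at M06-2X/6-311+G(d,p), 0.2 kcal/mol at PBE0-D3(BJ)/def2-TZVP and 1.3 kcal/mol at ωB97M-V/def2-TZVP. Each level can be set against the geometry's own. For the other double-zeta basis, in electronic energy in the gas phase, the change from B3LYP-D3(BJ)/def2-SVP to B3LYP-D3(BJ)/6-31G(d)//B3LYP-D3(BJ)/def2-SVP moves the barrier, counted from the separated molecules, by 0.7 kcal/mol, which counts as about the same. With another functional, in electronic energy in the gas phase, the change from B3LYP-D3(BJ)/def2-SVP to M06-2X/6-311+G(d,p)//B3LYP-D3(BJ)/def2-SVP raises the barrier, counted from the separated molecules, by 1.2 kcal/mol. With the third, in electronic energy in the gas phase, the change from B3LYP-D3(BJ)/def2-SVP to PBE0-D3(BJ)/def2-TZVP//B3LYP-D3(BJ)/def2-SVP raises the barrier, counted from the separated molecules, by 1.7 kcal/mol.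

The medium remains. For toluene, going from the gas phase to a conductor-like polarizable continuum model of toluene at B3LYP-D3(BJ)/def2-SVP, in electronic energy, moves the barrier, counted from the separated molecules, by 0.2 kcal/mol, which counts as about the same, and going from the gas phase to the SMD (solvation model based on density) continuum model of toluene at B3LYP-D3(BJ)/def2-SVP, in electronic energy, moves the barrier, counted from the separated molecules, by 0.5 kcal/mol, which counts as about the same. For acetonitrile, going from the gas phase to a conductor-like polarizable continuum model of acetonitrile at B3LYP-D3(BJ)/def2-SVP, in electronic energy, moves the barrier, counted from the separated molecules, by 0.2 kcal/mol, which counts as about the same, and going from the gas phase to the SMD (solvation model based on density) continuum model of acetonitrile at B3LYP-D3(BJ)/def2-SVP, in electronic energy, moves the barrier, counted from the separated molecules, by 0.6 kcal/mol, which counts as about the same.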